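Which groups sit on or next to the reacting atoms in `CS(=O)(=O)[N:9]=[N+:6]=[N-:8].C[C:4]#[C:7]c1cccc(C#N)c1>>CS(=O)(=O)[n:9]1[n:6][n:8][c:4](C)[c:7]1-c1cccc(C#N)c1`?

The step drawn here, read from left to right, is a 1,3-dipolar cycloaddition of an azide to an alkyne.

What does the azide bring? In `CS(=O)(=O)[N:9]=[N+:6]=[N-:8]` three nitrogens form a chain. N9 carries the methanesulfonyl group through a nitrogen-sulfur bond. N6, in the middle, bears the formal positive charge. N8, at the open end of the chain, bears the formal negative charge and carries no substituent.

What does the alkyne bring? In `C[C:4]#[C:7]c1cccc(C#N)c1` the triple bond C7-C4 stands inside the chain, with no hydrogen on either carbon. C4 carries a methyl group. C7 carries a benzene ring, and that ring has a cyano group in the meta position: one ring carbon lies between the carbon joined to C7 and the carbon that bears the cyano group.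

Which atoms are joined? The two ends of the azide chain meet the two ends of the triple bond. N9, with its sulfonyl group, meets C7, the carbon with the benzene ring. N8 meets C4, the carbon with the methyl group. So N9-C7 forms and N8-C4 forms, both in the same step. The cyano group keeps its bonds as drawn on both sides.

What is new in the product? The product `C[c:4]1[n:8][n:6][n:9](S(C)(=O)=O)[c:7]1-c1cccc(C#N)c1` holds a new five-membered ring of three nitrogens and two carbons. In that ring N6 stands between N9 and N8, and C7-C4 is a ring bond where the alkyne had its triple bond. N9 bears the methanesulfonyl group, C4 the methyl group and C7 the cyanophenyl ring, and the formal charges of the azide chain are gone.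

Electronic energies in the gas phase, barriers from the separated molecules; both levels on geometries from B3LYP-D3(BJ)/def2-SVP.

This step's barrier is 14.5 kcal/mol at B3LYP-D3(BJ)/def2-SVP and 21.2 kcal/mol at ωB97M-V/def2-TZVP: it moves by +6.7 kcal/mol.

The class's own record, 125 steps computed alike: a median move of +5.8 kcal/mol, eight of ten from +5.1 kcal/mol to +6.7 kcal/mol: this step lies at the upper edge of that span.

The barrier at B3LYP-D3(BJ)/def2-SVP with the class's median added came within 0.9 kcal/mol of the barrier at ωB97M-V/def2-TZVP in eight of ten or more of these steps: allow for as much on a next step of the class.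

For this step too the sum came within the allowance: 20.3 kcal/mol, 0.9 kcal/mol from its barrier at ωB97M-V/def2-TZVP.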